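What sits at the reacting atoms? In the diazo compound `C[CH:4]=[N+:2]=[N-:9]`, C4 carries a methyl group and one hydrogen and is double-bonded to N2, the central nitrogen. N2 bears the formal plus charge and the terminal N9 the formal minus charge. In the nitrile `CN(C)[C:8]#[N:7]`, C8 carries a dimethylamino group and is triple-bonded to N7.

What do the two molecules give? They combine into one ring compound, `CN(C)[C:8]1=[N:7][N:9]=[N:2][C@H:4]1C`.

As drawn, from left to right, this step is a 1,3-dipolar cycloaddition of a diazo compound to a nitrile.

Which bonds are new? Two bonds form, C4-C8 and N9-N7, and they close a ring of five atoms: C4, C8, N7, N9 and N2.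

Which bonds are gone? None breaks as drawn. C4-N2 drops to a single bond, and C8-N7, a triple bond in the nitrile, is a double bond in the ring.

What is new at the atoms themselves? C4 is a stereocentre in the ring compound, drawn with one configuration, and both formal charges are absent.

The comparison is of electronic energies in the gas phase; reaction energies are differences between the separate, relaxed molecules of the two sides; the geometries come from B3LYP-D3(BJ)/def2-SVP and stay the same at both levels.

This step's reaction energy reads -23.9 kcal/mol at M06-2X/def2-TZVP and -28.2 kcal/mol at ωB97M-V/def2-TZVP: a shift of -4.3 kcal/mol.

Among the 63 steps counted for this class, the median shift is -4.5 kcal/mol and eight of ten fall between -5.3 kcal/mol and -3.9 kcal/mol; this step, one of those counted, lies inside that span.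

With a further step of this class in hand, the class's rule gives its reaction energy at ωB97M-V/def2-TZVP as the one at M06-2X/def2-TZVP less 4.5 kcal/mol, allowing 0.8 kcal/mol, as far as that span reaches from the median; that margin is on the change of level alone.

On this step: -23.9 kcal/mol less 4.5 kcal/mol gives -28.4 kcal/mol, against -28.2 kcal/mol at ωB97M-V/def2-TZVP; 0.2 kcal/mol apart, inside the margin.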